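`CC[N:9]=[N+:3]=[N-:7].COC(=O)OC[C:6]#[CH:5]>>CC[n:9]1[n:3][n:7][cH:5][c:6]1COC(=O)OC`

`C[N:9]=[N+:3]=[N-:7].COC(=O)OC[C:6]#[CH:5]>>COC(=O)OC[c:6]1[n:9](C)[n:3][n:7][cH:5]1`

As drawn, from left to right, either reaction is a 1,3-dipolar cycloaddition of an azide to an alkyne.

The single change between the two structures is the group on N9, ethyl in the ethyl member and methyl in the methyl member. Each azide is a chain of three nitrogens, N9, N3 and N7, with a formal positive charge on the central N3 and a formal negative charge on the terminal N7. The partner is the same in both reactions: propargyl methyl carbonate, a terminal alkyne whose C5 carries hydrogen and whose C6 carries a methylene group linked through oxygen to the carbonate. In both reactions two bonds form, N9-C6 and N7-C5, and no bond breaks as drawn. The varied group sits directly on a reacting atom: N9 is the nitrogen that takes up the new bond to C6. Each product is a triazole, a five-membered ring of three nitrogens and two carbons. Within that ring, N9 stands next to C6, which holds the carbonate side chain, and N7 stands next to C5, which holds the hydrogen.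

All barriers here are electronic energies in the gas phase; the energies at both levels rest on the geometries optimised at B3LYP-D3(BJ)/def2-SVP; either member's barrier starts from the separated molecules; which barrier is the lower is said only for gaps over 1.0 kcal/mol. For the ethyl member the barrier at B3LYP/def2-SVP is 17.7 kcal/mol, for the methyl member it is 17.8 kcal/mol; the gap, 0.1 kcal/mol, is too close to call. At B3LYP-D3(BJ)/def2-SVP one finds a barrier of 10.8 kcal/mol for the ethyl member and of 12.5 kcal/mol for the methyl member; between the two lies a gap of 1.7 kcal/mol, the ethyl member being the lower. Set against B3LYP/def2-SVP, B3LYP-D3(BJ)/def2-SVP moves the ethyl member's barrier by -6.9 kcal/mol and the methyl member's by -5.3 kcal/mol: the gap (the methyl member's barrier less the ethyl member's) goes from +0.1 kcal/mol to +1.7 kcal/mol and so moves by 1.6 kcal/mol. Across 420 counted pairs of 327 reactions in this class, 6.4 kcal/mol is the median size of a barrier's move and 0.6 kcal/mol that of a gap's; eight of ten gaps move by 1.4 kcal/mol or less; among the 213 pairs with a called gap at B3LYP/def2-SVP the order is the same at B3LYP-D3(BJ)/def2-SVP for 163, the other way round for 7 and too close to call for 43; the count holds this pair too. Where a further pair of the class comes in, carry the gap over from B3LYP/def2-SVP to B3LYP-D3(BJ)/def2-SVP unchanged and allow 1.4 kcal/mol, which covers eight cases of ten; a barrier by itself moves by 6.4 kcal/mol in the median, at least twice as far as a gap (0.6 kcal/mol); these numbers leave aside how near either level comes to the truth. For this pair the gap's move is 1.6 kcal/mol: beyond the 1.4 kcal/mol of eight in ten; at B3LYP/def2-SVP the two are too close to call; at B3LYP-D3(BJ)/def2-SVP the ethyl member has the lower barrier.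

How often such an estimate holds was counted on some computed cases of the class; for further cases it may hold less often.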